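What happens in this step, `C[CH:7](N)[NH:6][CH:9](C)[CH:8](O)O>>C/[C:7](N)=[NH+:6]\[CH-:9]C.O[CH2:8]O`, and how high is its barrier?

Let us begin with the groups on the reactant, `C[CH:7](N)[NH:6][CH:9](C)[CH:8](O)O`, an open chain drawn with no formal charge and with a secondary amine nitrogen, N6, in its middle. On one side of N6 stands C7, which bears a methyl group, an amino group and the hydrogen H7. On the other side stands C9, which bears a methyl group, a hydrogen and C8. C8 in turn carries two hydroxyl groups and one hydrogen. N6 itself bears one hydrogen.

Steps of two public data sets, computed anew, with the same pattern of forming, breaking and order-changing bonds between the same elements make up its class.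

Now to the atoms that react. C7 and C8 share no bond in the reactant: they are linked through N6 and C9, and H7 crosses between these two carbons. The C7-H7 bond breaks and the C8-H7 bond forms. In the same step the C8-C9 bond breaks, and the chain comes apart into two molecules. One of them is `O[CH2:8]O`, in which C8 now bears two hydroxyl groups and two hydrogens. The other is `C[CH-:9]/[NH+:6]=[C:7](\C)N`. What is new in it is a double bond between C7 and N6, drawn with a formal positive charge on N6 and a formal negative charge on C9, the two charges standing on neighbouring atoms. C7 still bears its methyl and amino groups, and C9 its methyl group and hydrogen.

Gas phase, electronic energies, barriers from the minimum at the reactant end of the path; the geometries come from B3LYP-D3(BJ)/def2-SVP. 89.4 kcal/mol at B3LYP/def2-SVP, 89.2 kcal/mol at B3LYP-D3(BJ)/def2-SVP: this step's barrier moves by -0.2 kcal/mol between the two. Eight of ten of the 79 steps of its class computed alike show a move between -0.6 kcal/mol and +0.7 kcal/mol, with a median of -0.2 kcal/mol: this step lies inside that span. The class's median move, -0.2 kcal/mol, is small: what counts on a next step of this class computed alike is the allowance: the barrier at B3LYP/def2-SVP with the median added came within 0.9 kcal/mol of the barrier at B3LYP-D3(BJ)/def2-SVP in eight of ten or more of these steps. For this step too the sum came within the allowance: 89.2 kcal/mol, 0.0 kcal/mol from its barrier at B3LYP-D3(BJ)/def2-SVP; with nothing added the two barriers lie 0.2 kcal/mol apart; this step is itself among the 79 steps counted.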